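`CC[N+:7](=[CH2:8])[O-:6].C[C:3]#[C:2]Br>>CC[N:7]1[CH2:8][C:3](C)=[C:2](Br)[O:6]1`

`COC(=O)C[N+:7](=[CH2:8])[O-:6].C[C:3]#[C:2]Br>>COC(=O)C[N:7]1[CH2:8][C:3](C)=[C:2](Br)[O:6]1`

The two reactions drawn here belong to one class: read from left to right, each is a 1,3-dipolar cycloaddition of a nitrone to an alkyne.

Between the ethyl member and the (methoxycarbonyl)methyl member, one thing changes: the group on N7. In the ethyl member, N7 carries an ethyl group; in the (methoxycarbonyl)methyl member, it carries a methylene bearing a methyl ester. The rest of the drawing is common to both. The nitrone has a methylene end at C8, a positively charged N7 and a negatively charged O6. Its partner in each case is the same alkyne, bromopropyne, with a methyl group on C3 and a bromine on C2. In both members two bonds form: C8-C3 joins the methylene end to the methyl-bearing alkyne carbon, and O6-C2 joins the oxygen to the bromine-bearing one. No bond breaks outright. C8-N7 drops to a single bond, and the C3-C2 triple bond drops to a double bond. The changed group sits on N7 itself, which loses its double bond to C8 and is bonded directly to both C8 and O6, the nitrone atoms that gain the new bonds. Each product is a neutral five-membered ring of O6, N7, C8, C3 and C2, with the methyl on C3, the bromine on C2 and the varied group on N7.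

The energies at both levels rest on the geometries optimised at B3LYP-D3(BJ)/def2-SVP; for either member a barrier is the height above the separated molecules; two barriers that lie 1.0 kcal/mol or less apart count as too close to call; the kind of energy and the medium stay the same throughout: electronic energy, in the gas phase.

For the ethyl member the barrier at B3LYP/def2-SVP is 17.9 kcal/mol, for the (methoxycarbonyl)methyl member it is 16.7 kcal/mol: the (methoxycarbonyl)methyl member has the lower barrier, by 1.2 kcal/mol.

At B3LYP-D3(BJ)/def2-SVP the barrier is 10.2 kcal/mol for the ethyl member and 6.3 kcal/mol for the (methoxycarbonyl)methyl member: the two lie 3.9 kcal/mol apart, and the (methoxycarbonyl)methyl member has the lower barrier.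

The barriers move by -7.7 kcal/mol for the ethyl member and by -10.4 kcal/mol for the (methoxycarbonyl)methyl member between B3LYP/def2-SVP and B3LYP-D3(BJ)/def2-SVP; taken as the (methoxycarbonyl)methyl member's barrier less the ethyl member's, the gap is -1.2 kcal/mol at B3LYP/def2-SVP and -3.9 kcal/mol at B3LYP-D3(BJ)/def2-SVP, a move of 2.7 kcal/mol.

With 438 pairs of 420 reactions of this class counted, a gap moves by 0.6 kcal/mol in the median where a barrier moves by 7.5 kcal/mol (sizes alone), and by 1.2 kcal/mol or less in eight pairs of ten; of the 279 pairs whose gap is called at B3LYP/def2-SVP, the order at B3LYP-D3(BJ)/def2-SVP is the same in 239, the reverse in 2 and too close to call in 38; the class's count takes in this pair too.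

With a further pair of the class in view, the gap at B3LYP-D3(BJ)/def2-SVP is usually found within 1.2 kcal/mol of the gap at B3LYP/def2-SVP; a barrier by itself moves by 7.5 kcal/mol in the median, at least twice as far as a gap (0.6 kcal/mol); what is counted is what the change of level does to a pair's gap, not the error of either level.

Here the gap moves by 2.7 kcal/mol, which is beyond the allowance of 1.2 kcal/mol; the order of the two holds, with the (methoxycarbonyl)methyl member the lower at B3LYP/def2-SVP as at B3LYP-D3(BJ)/def2-SVP.

How often such an estimate holds was counted on some computed cases of the class; for further cases it may hold less often.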